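`Cc1[n:3][cH:1][n:4](C)[cH:5]1`

Look at the board with me and find the ring in which the bonds change. It has three atoms: N4, C5 and H5. In the methyl member the whole step is `Cc1[n:3][cH:1][n:4](C)[cH:5]1>>CC1=[C-:5][NH+:4](C)[CH:1]=[N:3]1`. H5 starts on C5 and ends on the neighbouring N4. Two bonds are redrawn: C5-H5 breaks and N4-H5 forms. In the product as drawn, C5 carries a formal negative charge and N4 a formal positive one.

What is changed between the two reactions? Only the group on N4. The methyl member starts from `Cc1[cH:5][n:4](C)[cH:1][n:3]1`, the hydrogen member from `Cc1[cH:5][nH:4][cH:1][n:3]1`. Where does that group sit? Directly on a reacting atom, the one that receives H5. You now have three things to ask. How high is each barrier? What does each transition state look like around N4? Where does each step end?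

Take the barriers to begin with, and note the convention: the level is ωB97M-V/def2-TZVP//B3LYP-D3(BJ)/def2-SVP in the gas phase and the energies are given in electronic energy, unless something else is named; a barrier is counted from the minimum at the reactant end of the path. At this level, going from the hydrogen member to the methyl member lowers the barrier by 1.6 kcal/mol, from 92.5 kcal/mol to 90.9 kcal/mol.

Now to the transition states. One more convention is needed here: bond orders are Wiberg bond orders in the IAO basis and charges are IAO charges, at B3LYP-D3(BJ)/def2-SVP. The varied group stands on N4. You ask about N4-H5 to begin with. How far has it come in the methyl member? The calculation gives that N4-H5 stands at 63% of its change in bond order at the transition state of the methyl member, and beside it C5-H5 stands at 68% of its change in bond order. Setting these two bonds against each other, at the transition state of the methyl member, C5-H5 and N4-H5 are about equally far along. Turn to the hydrogen member and ask the same thing: at the transition state of the hydrogen member, C5-H5 and N4-H5 are about equally far along. As for the place of the saddle point on the path, the calculation finds that the transition state is late in both members.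

Now set the members side by side. In the calculation, the two members are about the same in the share of its change in bond order that N4-H5 has made, the share of its change in bond order that C5-H5 has made, the charge on H5 and the charge on C5, all at the transition state. What remains is the atom that bears the varied group. At this level of theory, the charge on N4 at the transition state of the hydrogen member, -0.26 e, is more negative than that at the transition state of the methyl member, -0.11 e.

Next, the end of the step. According to the calculation, the reaction energy in electronic energy between the minima at the two ends of the path at ωB97M-V/def2-TZVP//B3LYP-D3(BJ)/def2-SVP in the gas phase for the methyl member, 79.9 kcal/mol, is lower than that for the hydrogen member, 81.3 kcal/mol.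

What comes with the lower barrier in this pair? Take the charge on N4 to begin with.

In this pair the lower barrier at ωB97M-V/def2-TZVP goes with the more positive charge on N4 at the transition state.

Now the reaction energies.

In this pair the lower barrier goes with the lower reaction energy between the minima at the two ends of the path.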